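Let us put the two reactants on the board, `C[CH:1]1N[C:6]1(N)[OH:2]` and `[CH2:4]=[CH2:3]`, with the product `C[CH:1](N[C:6](N)=[O:2])[CH2:3][CH3:4]` beside them, and begin where the forecaster began. The forecaster pictured a six-centre transfer of a group, with C1, C6, O2, H2, C4 and C3 as the atoms of the cycle. Reading the drawings ourselves, we see what has to change. C1-C6 breaks, and that bond belongs to the three-membered ring of the reactant. C1-C3 forms, so the alkene carbon is joined to the carbon that bears the methyl group. O2-H2 breaks, and C4-H2 forms. C6-O2 rises to a double bond, and C3-C4 drops to a single bond.

Now the forecaster's weighing of what helps and what costs. The forecaster reasoned that opening the small ring would release energy and so ease the step. It reasoned that a carbonyl group flanked by two nitrogens would grow at C6, and that the two amino groups should steady any positive character there. The forecaster thought ethylene would bring no electronic help, so that joining C1 to C3 and handing H2 to C4 should be the costly parts. The forecaster judged that the gain in energy overall should be large, and that C1-C6 would therefore be stretched only moderately at the saddle point. It expected the hydroxyl hydrogen to be displaced only a little from O2 toward C4. The forecaster argued that a six-centre transfer to a plain alkene would nonetheless demand reorganisation, and that this should keep the barrier from being small. As to the look of the transition state, the forecaster concluded that it would be central.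

The RGD1 data set gives the saddle point and the energies: electronic energies at B3LYP-D3/TZVP in the gas phase, each side as the set optimised it, each molecule on its own. Ours, on the set's geometries, are the bond orders (Wiberg, IAO basis) and the IAO charges, at B3LYP-D3(BJ)/def2-SVP. The set assigned the saddle point to this reaction with a trained classifier, and it reports no path followed from it at a DFT level.

We go round the ring of six reacting atoms, and we take the breaking bonds as our opening question. The optimised saddle point has O2-H2 measuring 1.14 Å at the transition state. For that hydroxyl bond, the forecast of 1.22 Å for O2-H2 was 0.08 Å too long, which counts as a hit. Further round the cycle we find C1-C6 measuring 1.97 Å. On the ring bond: the forecast of 2.10 Å for C1-C6 was 0.13 Å too long, which counts as a hit. The two forming bonds complete the geometry, with C4-H2 measuring 1.48 Å and C1-C3 measuring 2.37 Å.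

Lengths of different kinds of bond are awkward to set against each other, and bond orders serve us here. For the two breaking bonds, the bond order of C1-C6 at the transition state, 0.38, is smaller than that of O2-H2, 0.53. For the two forming ones, the bond order of C4-H2 at the transition state, 0.32, and that of C1-C3, 0.36, are about the same. The two bonds that only change their order show a C6-O2 bond order of 1.25 at the transition state and a C3-C4 bond order of 1.49.

How far has each bond come, as a share of its own change between reactant and product? Among the breaking pair, C1-C6 has made 60% of its change in bond order, and O2-H2 has made 38% of its change in bond order. Among the forming pair, C1-C3 has made 36% of its change in bond order, and C4-H2 has made 34% of its change in bond order. Set side by side, at the transition state, C4-H2, C1-C3 and O2-H2 are about equally far along, while C1-C6 is further along than C1-C3 at the transition state. Over the whole set, the four forming and breaking bonds have made 42% of their change in bond order on average at the transition state, and the calculation attaches a synchronicity of 0.86 at the transition state. That brings us to the position of the saddle point between the two sides: the blind forecast that the transition state would be central holds: this is a central transition state.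

The energies remain. From reactants to product we have a reaction energy of -71.8 kcal/mol. For the way back, the data set implies a reverse barrier above the product that comes to 111.0 kcal/mol. In the forward direction the saddle point stands at a barrier of 39.2 kcal/mol above the separate reactants. The blind forecast of 36.0 kcal/mol for the barrier was 3.2 kcal/mol too low. A second calculation, at the more reliable ωB97M-V/def2-TZVP//B3LYP-D3(BJ)/def2-SVP and with each molecule at its lowest located minimum, gives this step a forward barrier of 46.8 kcal/mol.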